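In the reaction `Cc1n[c:3]([CH2:8][S@@+]([O-])C(c2ccccc2)c2ccccc2)c(C)s1.C1(=O)[N:6](C(c2ccccc21)=O)[O:2]>>Cc1n[c:3]([CH:8][S@@+]([O-])C(c2ccccc2)c2ccccc2)c(C)s1.C1(c2c(C([N:6]1[OH:2])=O)cccc2)=O`, the methylene carbon C8 carries H8. C8 is bonded to C3, a carbon of a thiazole ring with two methyl groups, and to the sulfur of a sulfinyl group. That sulfur also bears a diphenylmethyl group. In the phthalimide oxyl, the oxygen radical O2 sits on N6, and N6 stands between the two carbonyl groups of the ring. H8 has to go from C8 to O2: C8-H8 breaks and H8-O2 forms.

The drawing shows a hydrogen atom transfer to the phthalimide N-oxyl radical.

The forecaster saw the drawings, the changing bonds, the method and what was asked, and no number. The forecaster pictured the phthalimide oxyl as an electrophilic oxygen radical. It judged that the new oxygen-hydrogen bond would be only moderately strong. The forecaster reasoned that a radical at C8 would delocalise into the thiazole ring through C3 in the manner of a benzylic radical. It expected the sulfinyl group to add some further stabilisation. The forecaster reasoned that zero-point loss in the stretching carbon-hydrogen mode would reduce the barrier. It expected the attraction between the bound partners to raise the barrier. The forecaster reasoned that an oxygen-hydrogen bond is intrinsically shorter than a carbon-hydrogen bond, so H8-O2 should be the shorter of the two at the saddle point.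

Now the geometry. The reactant has C8-H8 of length 1.09 Å in the path's first minimum. The transition state shows lengths of 1.27 Å for H8-O2 and 1.29 Å for C8-H8. The product has an H8-O2 length of 0.98 Å at the path's product end. The blind guess of 1.21 Å for H8-O2 at the saddle proved 0.06 Å too short. On the carbon side, the guess of 1.28 Å for C8-H8 lay 0.01 Å too short.

C3-C8 and N6-O2 stand right beside the reacting atoms. The computation gives a C3-C8 distance of 1.49 Å in the path's first minimum, C3-C8 at 1.45 Å at the saddle point and C3-C8 at 1.39 Å at the product end. Beside these come N6-O2 at 1.25 Å at the reactant end of the path, N6-O2 at 1.32 Å in the transition state and N6-O2 at 1.36 Å at the product end.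

How high is the step? Barriers count from the two partners' complex, in gas-phase free energy (1 atm, 298 K, Grimme's treatment of low modes). The source of energies and structures is OrbMol v2 (a neural network potential). The potential imitates ωB97M-V/def2-TZVPD. A small network taught on like steps at the potential's target DFT level adjusted the electronic energies and left the geometries unchanged. The thiazole compound and the phthalimide oxyl face an activation barrier of 22.7 kcal/mol. The blind forecast of 11.0 kcal/mol for the barrier lay 11.7 kcal/mol too low. For the step as a whole, the calculation yields a reaction energy that comes to 3.6 kcal/mol, from start to end of the path, where the products stay together as one complex. The barrier starts from one conformer and arrangement of the partners, and a lower one is not ruled out. The correction enters the electronic energy only, and the thermal terms are the potential's own.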